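`CC(C)(C)C(=O)[N:9]=[O:4].C[OH:7]`

Let us start with what is on the board. N9 carries a carbonyl carbon, and that carbon bears a tert-butyl group. N9 is doubly bonded to O4, and O4 has nothing else attached. The partner is methanol, with a methyl group and H7 on O7. The reaction as drawn is `CC(C)(C)C(=O)[N:9]=[O:4].C[OH:7]>>CC(C)(C)C(=O)[N:9]([OH:4])[O:7]C`.

Reading across the arrow, N9-O7 forms, O4-H7 forms, O7-H7 breaks, and N9-O4 drops to a single bond. So H7 ends up on O4, and O7, still holding its methyl group, ends up on N9. The carbonyl carbon and the tert-butyl group keep their bonds in the drawn product. At the saddle point the reacting atoms N9, O4, H7 and O7 form a ring of four atoms. The saddle point and the minima on both sides are optimised at B3LYP-D3(BJ)/def2-SVP, and every other level on our list is a single point on those structures.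

What, then, does it cost to reach this saddle point? How high is the barrier at each of the other levels? And how far does each of those numbers stand from the one at the geometry's own level?

Unless something else is named, an energy here is an electronic energy at B3LYP-D3(BJ)/def2-SVP in the gas phase, and a barrier is counted from the separated molecules. We begin from a barrier in electronic energy above the separated molecules at B3LYP-D3(BJ)/def2-SVP in the gas phase that comes to 32.8 kcal/mol. Next on the board stands a barrier in electronic energy above the separated molecules at B3LYP/def2-SVP//B3LYP-D3(BJ)/def2-SVP in the gas phase that comes to 36.4 kcal/mol. A further single point brings a barrier in electronic energy above the separated molecules at M06-2X/def2-TZVP//B3LYP-D3(BJ)/def2-SVP in the gas phase that comes to 39.6 kcal/mol. The last one on our list brings a barrier in electronic energy above the separated molecules at ωB97M-V/def2-TZVP//B3LYP-D3(BJ)/def2-SVP in the gas phase that comes to 39.1 kcal/mol.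

Now we write the shifts beside those barriers, in the same order. At B3LYP-D3(BJ)/def2-SVP, in electronic energy, the D3(BJ) dispersion term lowers the barrier, counted from the separated molecules, by 3.6 kcal/mol. For the next single point, going from B3LYP-D3(BJ)/def2-SVP to M06-2X/def2-TZVP//B3LYP-D3(BJ)/def2-SVP, in electronic energy in the gas phase, raises the barrier, counted from the separated molecules, by 6.7 kcal/mol. And for the last one, going from B3LYP-D3(BJ)/def2-SVP to ωB97M-V/def2-TZVP//B3LYP-D3(BJ)/def2-SVP, in electronic energy in the gas phase, raises the barrier, counted from the separated molecules, by 6.2 kcal/mol.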